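We start with the groups next to the metal, and we put the whole step on the board: `[CoH:3]<-1(<-[C-]#[O+])(<-[C-]#[O+])(<-[C-:4]#[O+])<-[CH:5]([C@@]2(CC[C@@]3([C@H](C(=O)[C@@H](O)[C@@H]4[C@]5(C)CCC[C@]34OC5=O)C2)C)C)=[CH2:1]1>>[Co:3]([C@H:5]([C@@]1(CC[C@]2([C@]34[C@@H]([C@@](C(=O)O4)(CCC3)C)[C@@H](C([C@@H]2C1)=O)O)C)C)[CH3:1])(<-[C-]#[O+])(<-[C-]#[O+])<-[C-:4]#[O+]`. The ligands on Co3 at the start include three carbon monoxide ligands, and Co3 also holds the hydride H3 and, side-on, the alkene C5-C1. C5 carries a ring carbon with no hydrogen on it, part of a fused lactone framework that also bears a ketone and a hydroxyl group. The step is a hydride shift from cobalt to the end carbon of a bound alkene. C1-H3 forms, and Co3-H3 and Co3-C1 pass into an agostic contact. It is not drawn, but at the end H3 and C1 are still held by Co3, an agostic contact. Behind energies and geometries stands the neural network potential OrbMol v2; OrbMol v2 aims to copy ωB97M-V/def2-TZVPD, and a small network trained at this level on like steps corrected energies and geometries alike. All three points were treated with paired spins, as a singlet. One arrangement of the ligands was computed, and no other reactive group of the molecule was examined.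

The forecaster had the structures, the type of step, the method and a remark on the start, but no number. The forecaster judged that the electron-rich metal held its alkene fairly weakly, with the carbonyls drawing on its electrons, and it reasoned that a hydride shift to a neighbouring alkene carbon was easy once the alkene was aligned. It expected an added cost from turning the alkene into line with Co3-H3, a motion that also forced the carbonyls to shift. It reasoned further that the bulky ring carbon on C5 was pushed toward the carbonyls as the Co3-C5 bond tightened, while the unhindered C1 accepted H3 readily. It judged that the distant lactone, ketone and hydroxyl groups mattered little, apart from possible weak contacts. For the saddle point it expected a tight cyclic arrangement leading to an agostic alkyl, with H3 still held close to cobalt and much of the shortening of C1-H3 still to come.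

Now we turn to the calculation and write the energies on the board. Counting starts at the first minimum, with gas-phase electronic energy. On that scale this step has a 7.6 kcal/mol barrier. The barrier is that of one starting conformer. The guess of 11.0 kcal/mol for the barrier proved 3.4 kcal/mol too high. The end lies at 0.5 kcal/mol against the start, which counts as level. Zero-point energy is left out of the electronic energies, while a hydrogen moves in this step.

Where does H3 go along the way? Co3-H3 moves from 1.46 Å in the reactant form to 1.50 Å in the transition state and to 1.75 Å in the product form. The forecast of 1.53 Å for Co3-H3 at the saddle proved 0.03 Å too long. C1-H3 runs from 1.64 Å in the transition state to 1.16 Å in the product form. On C1-H3 in the transition state the forecaster named 1.65 Å, which is 0.01 Å too long. Next we follow the carbons of the alkene. Co3-C1 goes from 2.06 Å in the reactant form to 2.11 Å at the transition state and to 2.21 Å in the product form, and Co3-C5 is 2.10 Å at the transition state and 1.97 Å in the product form. C5-C1 passes from 1.39 Å through 1.40 Å at the saddle point to 1.50 Å. The alkene starts turned across the bond from Co3 to H3 and has not fully lined up at the saddle point. The angle C5-Co3-H3 is 87° in the transition structure, and the angle Co3-H3-C1 is 85° at the saddle point. Last, we go back to the metal and its carbonyls. On Co3, C4 starts opposite H3, and at the end it stands beside H3, and at the transition state Co3-C4 reads 1.79 Å; it is 1.84 Å in the reactant form and 1.81 Å in the product form. That is all we can put on this board for the cycle. The remaining steps of the cycle were not calculated. The calculation did not choose which carbon ends on cobalt; the drawing set it.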